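Notes to self on the ring opening of `[H]/N=[C:1]1\[N-:9][C@@:7](C)(O)[N@H+:2]1N` to `[H]/N=[C:1](\[N:9]=[C:7](/C)O)[NH:2]N`.

Start with what the drawing shows. The reactant holds a ring of four atoms: C1, N9, C7 and N2. C1 carries an exocyclic imine nitrogen with its hydrogen. N9 is the ring nitrogen with the formal negative charge, and it sits between C1 and C7. C7 is a ring carbon with four single bonds; outside the ring it bears a methyl group and a hydroxyl group. N2 is the ring nitrogen with the formal positive charge; it has one hydrogen and an amino group attached, and it links C1 with C7. The molecule is neutral overall, with the two formal charges on opposite corners of the ring.

In the product the ring is gone. N2-C7 breaks, and that is the only bond cut as drawn. C7-N9 rises to a double bond, so C7 ends up with three neighbours, still holding the methyl and the hydroxyl group. N2 stays on C1, keeps its hydrogen and its amino group, and is drawn neutral, as is N9. The reacting atoms in the transition state are the four ring atoms themselves.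

Questions to carry along the path. How long is N2-C7 near the top of the climb, and what bond order remains there? Where in the stretch of bond change does the transition state lie? How high is the climb? Where do the energy and the breaking bond stand at the product end?

Conventions, so I can read these notes again: bond orders are Wiberg bond orders in the IAO basis and charges are IAO charges, and what follows is electronic energy at B3LYP-D3(BJ)/def2-SVP in the gas phase wherever nothing else is named, with each barrier counted from the minimum at the reactant end of the path.

One thing on the shape of the profile: the path has a single stage.

The thing to look at near the top is the separation between the ammonium-type nitrogen and the carbon with the hydroxyl group. The calculation finds that 25% into the stretch of the path in which the bonds change, the electronic energy at B3LYP-D3(BJ)/def2-SVP in the gas phase stands at 2.1 kcal/mol above the minimum at the reactant end of the path; N2-C7 is 1.90 Å long (bond order 0.47).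

For the location of the saddle point, the calculation gives that the transition state comes at 27% of the stretch of the path in which the bonds change. On the other scale, judged by how far the bond changes have come, the transition state is central. As for the breaking bond itself, N2-C7 is half changed at 33% of the stretch of the path in which the bonds change.

Now the height. The calculation gives a 2.1 kcal/mol barrier in electronic energy above the minimum at the reactant end of the path at B3LYP-D3(BJ)/def2-SVP in the gas phase. Single points on the same geometries give a 4.5 kcal/mol barrier in electronic energy above the minimum at the reactant end of the path at ωB97M-V/def2-TZVP//B3LYP-D3(BJ)/def2-SVP in the gas phase.

Next, go to the product end and look at the same two atoms again, now that the chain is open, and at the energy there. According to the calculation, 99% into the stretch of the path in which the bonds change, the electronic energy at B3LYP-D3(BJ)/def2-SVP in the gas phase stands at -8.3 kcal/mol above the minimum at the reactant end of the path; N2-C7 is 2.48 Å long (bond order 0.05).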